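Notes to self on what the barrier of this cycloaddition means. Start with the drawing: `CN(C)C(=O)[CH:2]=[N+:6]=[N-:3].C/[CH:8]=[CH:4]/C=O>>CN(C)C(=O)[C@H:2]1[N:6]=[N:3][C@H:8](C)[C@H:4]1C=O`. In `CN(C)C(=O)[CH:2]=[N+:6]=[N-:3]` the diazo carbon C2 carries one hydrogen and the dimethylamide carbonyl, with N6 in the middle and N3 at the end. In `C/[CH:8]=[CH:4]/C=O` C8 carries the methyl group and C4 sits next to the aldehyde. The bonds C2-C4 and N3-C8 form, and the product is a five-membered ring that contains C2, N6, N3, C8 and C4.

The forecaster reasoned that the dimethylamide group spreads out the charge at the diazo carbon and should make it a sluggish partner. It reasoned that the methyl-bearing carbon of the enal should be the electrophilic end, so that this pairing would run against the polarization. Both effects were expected to push the climb upward. For the reaction energy, the forecaster argued that two new sigma bonds should pay well for the pi bonds given up, and that lost conjugation on both partners would eat part of that gain.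

Convention before anything else: barriers are counted from the separated molecules; unless something else is named they are given in electronic energy, in the gas phase, at ωB97M-V/def2-TZVP//B3LYP-D3(BJ)/def2-SVP. For the saddle point the calculation gives a 19.1 kcal/mol barrier in electronic energy above the separated molecules at ωB97M-V/def2-TZVP//B3LYP-D3(BJ)/def2-SVP in the gas phase. On the climb: the blind forecast of 23.0 kcal/mol for the barrier in electronic energy above the separated molecules at ωB97M-V/def2-TZVP//B3LYP-D3(BJ)/def2-SVP in the gas phase lies 3.9 kcal/mol over the calculated value. The ring closure comes with a reaction energy in electronic energy between the separate, relaxed molecules of the two sides at ωB97M-V/def2-TZVP//B3LYP-D3(BJ)/def2-SVP in the gas phase that comes to -31.3 kcal/mol. The blind forecast of -28.0 kcal/mol for the reaction energy in electronic energy between the separate, relaxed molecules of the two sides at ωB97M-V/def2-TZVP//B3LYP-D3(BJ)/def2-SVP in the gas phase lies 3.3 kcal/mol over the calculated value.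

Next question: from where is the count taken? With the other zero, the same saddle point stands for a 21.4 kcal/mol barrier in electronic energy above the complex of the two partners at ωB97M-V/def2-TZVP//B3LYP-D3(BJ)/def2-SVP in the gas phase.

Now the level, geometries untouched: on the geometries optimised at B3LYP-D3(BJ)/def2-SVP, the saddle point's and those of the minima on both sides, the barrier in electronic energy above the separated molecules in the gas phase comes to 12.9 kcal/mol at B3LYP-D3(BJ)/def2-SVP, 17.7 kcal/mol at M06-2X/6-311+G(d,p), 21.7 kcal/mol at ωB97X-D/def2-TZVP and 19.1 kcal/mol at ωB97M-V/def2-TZVP. As a shift, set against B3LYP-D3(BJ)/def2-SVP, M06-2X/6-311+G(d,p)//B3LYP-D3(BJ)/def2-SVP raises the barrier, counted from the separated molecules, by 4.8 kcal/mol, both in electronic energy in the gas phase. Likewise, set against B3LYP-D3(BJ)/def2-SVP, ωB97X-D/def2-TZVP//B3LYP-D3(BJ)/def2-SVP raises the barrier, counted from the separated molecules, by 8.9 kcal/mol, both in electronic energy in the gas phase.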